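`O=C(c1ccccc1)n1ccc2c1CCC[C:4]2=[O:6].[RuH2:5]<-1<-2(<-[C-]#[O+])<-[P](C(C)C)(C(C)C)CC[NH:3]1CC[P]2(C(C)C)C(C)C`

Ru5 carries H5 and a second hydride, and its partner here is a ketone, C4 double-bonded to O6, in a cyclohexanone fused to a pyrrole whose nitrogen bears a benzoyl group: `O=C(c1ccccc1)n1ccc2c1CCC[C:4]2=[O:6].[RuH2:5]<-1<-2(<-[C-]#[O+])<-[P](C(C)C)(C(C)C)CC[NH:3]1CC[P]2(C(C)C)C(C)C>>O=C(c1ccccc1)n1ccc2c1CCC[C@@H:4]2[O-:6].[RuH+:5]<-1<-2(<-[P](CC[NH:3]2CC[P]1(C(C)C)C(C)C)(C(C)C)C(C)C)<-[C-]#[O+]`. The ligands on Ru5 at the start include carbon monoxide and an amine pincer with two diisopropylphosphino arms. Arrows in the drawing mark ligands that give both electrons of the bond. Structures and energies come from a neural network potential, OrbMol v2. The two molecules lie together as one complex at the start. The drawing shows a hydride transfer from ruthenium to a carbonyl carbon, which gives an ion pair. As the drawing has it, C4-H5 forms while Ru5-H5 breaks. The drawing omits it, but at the end H5 is still held by Ru5 as well. The step ends at an ion pair, in which O6 is held by H3 on N3.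

The forecaster had the drawing, the kind of step, the method and a note on the starting form, and no number. The forecaster reasoned that H5, opposite the other hydride, sat on a long and unusually hydridic bond for a neutral complex, which made delivery easy, and it judged that the electron-rich phosphine arms largely made up for what carbon monoxide withdrew. It judged the ketone moderately deactivated by donation from the ring nitrogen through the pyrrole into C4, but it reasoned that the benzoyl group drew that lone pair away and left C4 reasonably electrophilic. It counted the aryl conjugation lost on reaching the alkoxide as a small added cost. It expected H3 to hydrogen-bond to O6 throughout, aligning the carbonyl and stabilising the growing negative charge, and with an outer-sphere path and no proton transfer in this step it judged the barrier low. The forecaster weighed the cost of charge separation in the gas phase against a tight ion pair, with the alkoxide held by H3 and by attraction to the cationic metal, and it expected a mildly uphill step with the saddle point not far above the product. It reasoned that a late-leaning barrier on an uphill step meant substantial transfer at the saddle, with H5 still closer to Ru5 in bonding terms.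

Now for what the calculation found, geometry first. At the saddle point Ru5-H5 measures 1.78 Å. On Ru5-H5 in the transition state the forecaster offered 1.82 Å, which is 0.04 Å too long. C4-H5 is 1.53 Å at the saddle point. On C4-H5 at the transition state the forecaster said 1.55 Å, which is 0.02 Å too long. At the transition state the angle Ru5-H5-C4 comes to 145°. Next, the carbonyl and the amine proton. O6-C4 is 1.26 Å at the transition state. O6···H3 is 1.92 Å at the saddle point, and the angle N3-H3-O6 is 148° in the transition structure. N3-H3 is 1.03 Å at the transition state, and at the saddle point Ru5-N3 comes to 2.18 Å. Bond lengths at the start and the end are left out, as too few were checked.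

Energies come next. OrbMol v2 aims to copy ωB97M-V/def2-TZVPD, and a small network taught at that level on like steps corrected its electronic energies. Zero-point energy is missing from the electronic energies, while a hydrogen moves in this step. Counting starts at the starting form, with gas-phase electronic energy. H5 crosses a barrier that comes to 16.5 kcal/mol on its way to C4. A single conformer and arrangement of the partners was followed, and a lower one is not ruled out. On the barrier the forecaster named 10.0 kcal/mol, which is 6.5 kcal/mol too low. The end lies 15.5 kcal/mol above the start. The guess for end minus start, 5.0 kcal/mol, ended up 10.5 kcal/mol too low. One barrier of the step, forward or back, lies near the error of the method. The other steps of the cycle were not computed.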